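Start with what the drawing itself shows: `C/[CH:2]=[CH:3]/[CH:9]=[CH:7]/Cl.N#Cc1cccc([CH:4]=[O:1])c1>>C[C@@H:2]1[CH:3]=[CH:9][C@H:7](Cl)[C@@H:4](c2cccc(C#N)c2)[O:1]1`. The diene `C/[CH:2]=[CH:3]/[CH:9]=[CH:7]/Cl` carries a chlorine atom on C7 and a methyl group on C2, one at each end. The aldehyde `N#Cc1cccc([CH:4]=[O:1])c1` brings C4 and O1, and C4 bears the 3-cyanophenyl group. The partner reaction, `C/[CH:2]=[CH:3]/[CH:9]=[CH:7]/Cl.FC(F)[CH:4]=[O:1]>>C[C@@H:2]1[CH:3]=[CH:9][C@H:7](Cl)[C@@H:4](C(F)F)[O:1]1`, takes the same diene and the aldehyde `[O:1]=[CH:4]C(F)F`, whose C4 bears a difluoromethyl group in that place. Two bonds form in each, C7-C4 and C2-O1, while C4-O1, C2-C3 and C7-C9 drop to single bonds and C3-C9 rises to a double bond. The one change stands on C4, an atom that gains a bond, and directly beside O1, which gains a bond as well.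

What does this swap do to the barrier? Does it reach the new bond at C4 alone, or also the new bond at O1? Does the saddle point move along the path?

Any height needs its convention: here the level is ωB97M-V/def2-TZVP//B3LYP-D3(BJ)/def2-SVP in the gas phase, energies are told in electronic energy and a barrier is measured from the separated molecules, save where something else is named. With that settled, how large is the effect of the swap? From the difluoromethyl member to the 3-cyanophenyl member the barrier in electronic energy above the separated molecules at ωB97M-V/def2-TZVP//B3LYP-D3(BJ)/def2-SVP in the gas phase goes up by 3.4 kcal/mol, from 19.4 kcal/mol to 22.8 kcal/mol.

A single energy leaves the structure at the top unseen, so each transition state has to be looked at. The group stands on C4. The bond to ask about next is C7-C4: how long is it in each member? C7-C4 at the transition state of the 3-cyanophenyl member, 2.14 Å, is longer than that bond at the transition state of the difluoromethyl member, 2.09 Å. A distance is one measure, and a second one needs defining: bond orders are Wiberg bond orders in the IAO basis, at B3LYP-D3(BJ)/def2-SVP. How much of its change has C7-C4 made? The share of its change in bond order that C7-C4 has made at the transition state of the difluoromethyl member, 43%, and that at the transition state of the 3-cyanophenyl member, 44%, are about the same.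

Now O1, the atom beside C4. What does C2-O1 measure in each member? C2-O1 at the transition state of the difluoromethyl member, 2.05 Å, is longer than that bond at the transition state of the 3-cyanophenyl member, 1.93 Å. And its share of the change in bond order? The share of its change in bond order that C2-O1 has made at the transition state of the difluoromethyl member, 34%, is smaller than that at the transition state of the 3-cyanophenyl member, 43%.

Within one member, how do the two new bonds stand against each other? C7-C4 and C2-O1 are about equally far along at the transition state of the 3-cyanophenyl member. Where on the path do the two saddle points lie? The transition state of the difluoromethyl member is early, and the transition state of the 3-cyanophenyl member is central.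

Where does the step end? It closes on the ring products, and the reaction energy in electronic energy between the separate, relaxed molecules of the two sides at ωB97M-V/def2-TZVP//B3LYP-D3(BJ)/def2-SVP in the gas phase for the difluoromethyl member, -32.3 kcal/mol, is lower than that for the 3-cyanophenyl member, -26.0 kcal/mol. One further pair of barriers belongs here: the barrier in electronic energy above the separated molecules at B3LYP-D3(BJ)/def2-SVP in the gas phase for the difluoromethyl member, 12.2 kcal/mol, is lower than that for the 3-cyanophenyl member, 17.0 kcal/mol.

Does the C2-O1 distance at the transition state go along with the barrier in this pair?

In this pair the lower barrier in electronic energy above the separated molecules at ωB97M-V/def2-TZVP//B3LYP-D3(BJ)/def2-SVP in the gas phase goes with the longer C2-O1 distance at the transition state. Each member's transition state is the exo one; the endo paths are not compared here.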